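`CC(=O)[O:7][CH2:6][CH3:2]`

Let us put the bonds on the board. C2-H6 forms. C6-H6 breaks. C2-C6 breaks. That, with C6-O7 rising to a double bond, is the whole of what the drawing demands, and we see it in `CC(=O)[O:7][CH2:6][CH3:2]>>CC(=O)[O+:7]=[CH-:6].[CH4:2]`.

We start from `[CH3:2][CH2:6][O:7]C(C)=O`. In the labelled drawing, C6 is the carbon bound to the ester oxygen O7, and it carries both H6 and the methyl carbon C2. The hydrogen H6 leaves C6 and goes to the neighbouring carbon C2, and C2 departs with it as `C`. What stays is `[CH-:6]=[O+:7]C(C)=O`, drawn with a positive formal charge on O7 and a negative one on C6. In the drawing, C6-O7 rises to a double bond.

Three atoms take part in the transfer, namely C6, H6 and C2, and at the saddle point these reacting atoms form a ring of three atoms.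

The saddle point and the minima on both sides of it are optimised at B3LYP-D3(BJ)/def2-SVP, and the other levels are single points on those geometries. So what do we want to know? How high is the climb from the ester to this three-membered arrangement? And how does that number move when we keep the geometries and change the level?

We need a convention before we write any energy on the board: energies are given in electronic energy at B3LYP-D3(BJ)/def2-SVP in the gas phase, unless something else is named, and a barrier is counted from the minimum at the reactant end of the path.

For the geometry's own level the calculation gives a barrier of 92.4 kcal/mol in electronic energy above the minimum at the reactant end of the path at B3LYP-D3(BJ)/def2-SVP in the gas phase.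

Now we go through the other levels, one functional after another. With the same functional and the dispersion term left out, the calculation gives a barrier of 92.4 kcal/mol in electronic energy above the minimum at the reactant end of the path at B3LYP/def2-SVP//B3LYP-D3(BJ)/def2-SVP in the gas phase. For the next functional we find a barrier of 95.7 kcal/mol in electronic energy above the minimum at the reactant end of the path at M06-2X/def2-TZVP//B3LYP-D3(BJ)/def2-SVP in the gas phase. For the remaining one we find a barrier of 94.9 kcal/mol in electronic energy above the minimum at the reactant end of the path at ωB97M-V/def2-TZVP//B3LYP-D3(BJ)/def2-SVP in the gas phase.

What does the step cost between its two ends? At the geometry's own level the calculation gives a reaction energy of 84.1 kcal/mol in electronic energy between the minima at the two ends of the path at B3LYP-D3(BJ)/def2-SVP in the gas phase. The single points give a reaction energy of 83.0 kcal/mol in electronic energy between the minima at the two ends of the path at B3LYP/def2-SVP//B3LYP-D3(BJ)/def2-SVP in the gas phase, then a reaction energy of 83.6 kcal/mol in electronic energy between the minima at the two ends of the path at M06-2X/def2-TZVP//B3LYP-D3(BJ)/def2-SVP in the gas phase. The remaining one yields a reaction energy of 81.4 kcal/mol in electronic energy between the minima at the two ends of the path at ωB97M-V/def2-TZVP//B3LYP-D3(BJ)/def2-SVP in the gas phase.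

Now we come to the shifts of the barrier, in the same order of levels. According to the calculation, going from B3LYP-D3(BJ)/def2-SVP to B3LYP/def2-SVP//B3LYP-D3(BJ)/def2-SVP, in electronic energy in the gas phase, moves the barrier, counted from the minimum at the reactant end of the path, by 0.1 kcal/mol, which counts as about the same. Next, going from B3LYP-D3(BJ)/def2-SVP to M06-2X/def2-TZVP//B3LYP-D3(BJ)/def2-SVP, in electronic energy in the gas phase, raises the barrier, counted from the minimum at the reactant end of the path, by 3.3 kcal/mol. And then, going from B3LYP-D3(BJ)/def2-SVP to ωB97M-V/def2-TZVP//B3LYP-D3(BJ)/def2-SVP, in electronic energy in the gas phase, raises the barrier, counted from the minimum at the reactant end of the path, by 2.5 kcal/mol.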